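Which bonds have to be made and broken in `C[C:5]#[N+:7][O-:2].COC[C:1](C)=[S:6]>>COC[C@:1]1(C)[O:2][N:7]=[C:5](C)[S:6]1`?

The step drawn here, read from left to right, is a 1,3-dipolar cycloaddition of a nitrile oxide to a thiocarbonyl group.

Two bonds are new on the product side: C5-S6 and O2-C1. Each joins an atom of one reactant to an atom of the other. No pair of bonded atoms is parted outright. What is gone is multiple-bond character: C5-N7 is a triple bond on the reactant side and a double bond on the product side, and S6-C1 is a double bond on the reactant side and a single bond on the product side.

What are the two molecules that enter? The nitrile oxide `C[C:5]#[N+:7][O-:2]` has a methyl group on its carbon C5, a formal positive charge on N7 and a formal negative charge on O2. The thioketone `COC[C:1](C)=[S:6]` has its thiocarbonyl carbon at C1 and its sulfur at S6, and C1 carries a methyl group and a methoxymethyl group.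

What leaves? The product `COC[C@:1]1(C)[O:2][N:7]=[C:5](C)[S:6]1` is one molecule built on a five-membered ring, which runs C1, O2, N7, C5, S6. It carries no formal charges. C1 is a stereocentre in this product, drawn with one definite configuration, and the thioketone has no stereocentre.

Throughout this class two molecules become one; a reaction energy here is the product side's energy less the reactant side's, taken between the separate, relaxed molecules of the two sides; a single level serves throughout, B3LYP-D3(BJ)/def2-SVP in the gas phase, for geometries and harmonic frequencies too; free energies are for ideal gases at 298.15 K, each species at 1 atm. This step's reaction energy is -42.1 kcal/mol in electronic energy and -25.6 kcal/mol in free energy: a correction of +16.5 kcal/mol. Two molecules end as one, so free motion has turned into vibration: the entropy term alone comes to +14.4 kcal/mol; the remaining +2.1 kcal/mol of the correction comes from zero-point energy and thermal enthalpy. For the 22,021 computed steps of whatever class in which two molecules become one, the largest with 28 non-hydrogen atoms, the corrections centre on a median of +18.1 kcal/mol, with four in five between +16.1 kcal/mol and +19.7 kcal/mol; a step of an unknown class can go by this: add 18.1 kcal/mol to its electronic reaction energy, give or take 2.0 kcal/mol. That count is mostly of cycloadditions, though, and a whole class of any kind can lie outside its margin, often at about 15 kcal/mol. Set apart as this class, 71 counted steps show a median correction of +16.5 kcal/mol, with +15.3 kcal/mol to +18.0 kcal/mol for four in five; the step told here stands inside that range. On a further step of the class the estimate of the reaction energy in free energy is its electronic reaction energy plus 16.5 kcal/mol, give or take 1.5 kcal/mol, as far as that range reaches from the median; a margin here is on the correction alone, not on the reaction energy's own accuracy. This step by the coarser rule: -24.0 kcal/mol, against -25.6 kcal/mol from the calculation, a gap of 1.6 kcal/mol, inside that rule's margin of 2.0 kcal/mol. The class's rule on this step: -42.1 kcal/mol plus 16.5 kcal/mol gives -25.6 kcal/mol, which is the computed value to the tenth; of the two the class's rule lands nearer.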